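Notes to self on the rearrangement of `CC[C@@]1(C#N)CO1` into `CCC1=C=NCO1`, kept for the calibration. The forecaster could see the two drawn structures, the bonds that change, and the method and medium of the calculation. It could see no energy, no length and no bond order.

What the drawings say, with labels: `CC[C@:7]1([C:8]#[N:4])[O:2][CH2:9]1>>CC[C:7]1=[C:8]=[N:4][CH2:9][O:2]1`. The reactant is an oxirane made of C7, O2 and C9. C7 carries an ethyl group and the cyano group, which is C8 with N4. In the product C9 sits between N4 and O2, and the ring now has five members: C7, C8, N4, C9 and O2. To get there, C7-C9 breaks and C9-N4 forms. The methylene carbon C9 leaves C7 and ends up on the nitrogen, while it stays attached to O2 throughout. At the saddle point the reacting atoms make a ring of four atoms: C7, C8, N4 and C9. The cyano triple bond C8-N4 drops to a double bond as drawn, and C7 and C8 end up joined by a double bond, so the product has two cumulated double bonds inside its ring.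

Now the forecast, retold briefly. The forecaster reasoned that opening the small ring and having a nitrogen lone pair available would help the migration. It expected the product to pay for bending a unit of cumulated double bonds into a small ring, and that the product should therefore lie above the reactant in energy. From this the forecaster concluded that the transition state would look like the product. It expected C7-C9 to be stretched a long way by then, and it expected C9-N4 to have closed in substantially. The forecaster thought that O2 would feed electron density to C7 as that carbon gives up its partner, and it expected this to soften the charge separation. The forecaster judged that swinging N4 round to C9 while bending the cyano group would be costly. It therefore expected a steep climb to the saddle point.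

On to the calculation, geometry first. For the new bond, the optimised saddle point has a C9-N4 distance of 1.91 Å at the transition state, and the same bond ends with a C9-N4 distance of 1.40 Å at the product end of the path. The blind forecast of 1.95 Å for C9-N4 at the transition state is 0.04 Å longer than the calculated value and counts as a hit. The bond that is given up starts from a C7-C9 distance of 1.48 Å at the reactant end of the path and shows a C7-C9 distance of 1.88 Å at the transition state. On this second length, the forecast of 2.25 Å for C7-C9 is 0.37 Å longer than the calculated value.

Next question: how far have the two bonds come at that point? A convention is needed here: by bond order is meant the Wiberg bond order in the IAO basis, by charge the IAO charge, at B3LYP-D3(BJ)/def2-SVP. The saddle point carries a bond order of 0.46 for C9-N4 at the transition state and a bond order of 0.32 for C7-C9. Counted as progress, C9-N4 stands at 38% of its change in bond order, whereas C7-C9 stands at 68% of its change in bond order. As for the sequence, C7-C9 is further along than C9-N4 at the transition state. On average the two forming and breaking bonds stand at 53% of their change in bond order at the transition state. Where that places the saddle point along the path: the blind forecast that the transition state would be late does not hold: the saddle point is central.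

A quick look at the charges, for my own picture of C7. In the calculation there is 0.18 e on C7 at the reactant end of the path, then 0.34 e on C7 at the transition state.

Energies come at the end. Convention: the level is M06-2X/def2-TZVP//B3LYP-D3(BJ)/def2-SVP in the gas phase and the energies are given in electronic energy, unless something else is named; a barrier is counted from the minimum at the reactant end of the path. Between the two ends, the computed path has a 52.0 kcal/mol reaction energy in electronic energy between the minima at the two ends of the path at M06-2X/def2-TZVP//B3LYP-D3(BJ)/def2-SVP in the gas phase. The climb to the saddle point comes out as a barrier of 95.7 kcal/mol in electronic energy above the minimum at the reactant end of the path at M06-2X/def2-TZVP//B3LYP-D3(BJ)/def2-SVP in the gas phase. For the height, the blind forecast of 55.0 kcal/mol for the barrier in electronic energy above the minimum at the reactant end of the path at M06-2X/def2-TZVP//B3LYP-D3(BJ)/def2-SVP in the gas phase lies 40.7 kcal/mol under the calculated value.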